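Notes to self on the methoxy diene plus acrylamide case, forecast against calculation.

On seeing the structures, the forecaster thought of a cycloaddition in which a four-carbon unit adds across one double bond. What the drawings show: `[CH2:9]=[CH:8][C:3](=[CH2:6])OC` has the chain C6, C3, C8, C9 with the methoxy group on C3, and `[CH2:7]=[CH:5]C(N)=O` has C5, which carries the amide group, next to the methylene end C7. In `CO[C:3]1=[CH:8][CH2:9][CH2:7][C@H:5](C(N)=O)[CH2:6]1` these six carbons make up a six-membered ring. C9-C7 forms and C6-C5 forms, C8-C3 rises to a double bond, and the three double bonds of the starting materials are drawn single in the ring.

Now the reasoning toward the barrier. The forecaster reasoned that the methoxy group would push electron density into the four-carbon unit and that the amide group would pull density out of the alkene. That pairing should keep the climb from being a hard one. The forecaster argued that this regiochemistry joins C6 to the amide-bearing C5 instead of to C7, and it thought that this mismatch would cost some stabilisation. The exo arrangement, with the amide carbonyl s-cis to the reacting double bond beside it, was expected to add a bit on top.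

For the lengths, the forecaster reasoned that the mismatch at both ends should leave the two new bonds not very different in length. It thought that C7 would be the more electrophilic carbon of the alkene, so the contact at C7 should be the tighter one and the contact at C5 should be somewhat more stretched. Both distances were expected to stand well off their final single-bond values, so the forecaster concluded that the saddle point would come early.

On to the calculation. A word on names: partner A is `[CH2:9]=[CH:8][C:3](=[CH2:6])OC`, which bears C3, C6, C8 and C9, and partner B is `[CH2:7]=[CH:5]C(N)=O`, which bears C5 and C7. As for the course of the reaction, the path has a single stage, and the reacting atoms form a ring of six atoms at an exo saddle point that has the amide carbonyl s-cis to the reacting double bond beside it and has a single imaginary frequency of 488i cm-1.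

Geometry comes next, one bond at a time. The optimised saddle point has C9-C7 measuring 2.08 Å at the transition state. The forecast of 2.20 Å for C9-C7 was 0.12 Å too long, which counts as a hit. The other contact appears as C6-C5 measuring 2.39 Å. For this second distance, the forecast of 2.30 Å for C6-C5 was 0.09 Å too short, which counts as a hit. Even so, the forming bonds differ more in length than the forecaster expected. For reference, the ring ends up with C9-C7 measuring 1.53 Å at the product end of the path and C6-C5 measuring 1.53 Å.

How far have the bonds come in terms of electrons? A convention needs stating here: the bond orders are of Wiberg's kind, in the IAO basis and the charges are IAO charges, at B3LYP-D3(BJ)/def2-SVP. By that count, C9-C7 has covered 44% of the way to its product bond order at the transition state, and C6-C5 has covered 30% of the way to its product bond order. Over the pair, the two forming bonds have made 37% of their change in bond order on average. The old pi bonds show up as C9-C8 with a bond order of 1.47, C3-C6 with a bond order of 1.47 and C7-C5 with a bond order of 1.46, while the bond that becomes the ring alkene is C8-C3 with a bond order of 1.31. On where the saddle point lies along the path: the blind forecast that the transition state would be early holds: the transition state is early.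

A quick look at charge flow between the two molecules: partner A has given up 0.08 e of charge at the transition state, and partner B has taken up 0.08 e of charge at the transition state.

Energies now, with the convention up front: the level is ωB97M-V/def2-TZVP//B3LYP-D3(BJ)/def2-SVP in the gas phase and the energies are given in electronic energy, unless something else is named; a barrier is counted from the separated molecules. The overall change is a reaction energy in electronic energy between the separate, relaxed molecules of the two sides at ωB97M-V/def2-TZVP//B3LYP-D3(BJ)/def2-SVP in the gas phase that comes to -47.0 kcal/mol. At the geometry level the climb can be taken apart: the 19.7 kcal/mol of electronic energy to distort partner A, the 10.2 kcal/mol of electronic energy to distort partner B and the electronic interaction energy of -16.7 kcal/mol between them add up to the barrier of 13.2 kcal/mol in electronic energy above the separated molecules at B3LYP-D3(BJ)/def2-SVP in the gas phase. The number to remember for the climb itself is a barrier of 20.0 kcal/mol in electronic energy above the separated molecules at ωB97M-V/def2-TZVP//B3LYP-D3(BJ)/def2-SVP in the gas phase. The blind forecast of 18.0 kcal/mol for the barrier in electronic energy above the separated molecules at ωB97M-V/def2-TZVP//B3LYP-D3(BJ)/def2-SVP in the gas phase was 2.0 kcal/mol too low, which counts as a hit.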